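In `O=c1o[cH:2][cH:5][c:7](-c2ccccc2)[cH:3]1.OC[C:8]#[CH:9]>>O=C1O[C@H:2]2[CH:5]=[C:7](c3ccccc3)[C@@H:3]1[C:8](CO)=[CH:9]2` the bonds that have to be made are C3-C8 and C2-C9, and none has to be broken outright. The step drawn here, read from left to right, is a Diels-Alder reaction of a 2-pyrone with an alkyne. The pyrone ring holds an oxygen atom and a carbonyl carbon. The ring oxygen is bonded to the unlabelled carbonyl carbon and to C2, and from C2 the ring runs through C5, C7 and C3 back to the carbonyl carbon. C2, C5 and C3 each carry one hydrogen, and C7 carries the phenyl group. Written with localised bonds, the ring has C5-C2 and C3-C7 as its two carbon-carbon double bonds, with C7-C5 as the single bond between them. The alkyne carries a hydroxymethyl group on C8 and a hydrogen on the terminal carbon C9. The new bonds join C8, the substituted alkyne carbon, to C3, the ring carbon beside the carbonyl carbon, and C9, the terminal alkyne carbon, to C2, the ring carbon beside the ring oxygen. In the same step C5-C2 drops to a single bond, C3-C7 drops to a single bond, and C7-C5 rises to a double bond. C8-C9 is a triple bond in the alkyne and a double bond in the product. New in the product `O=C1O[C@@H:2]2[CH:9]=[C:8](CO)[C@H:3]1[C:7](c1ccccc1)=[CH:5]2` is a six-membered carbocycle of C2, C5, C7, C3, C8 and C9, bridged between C2 and C3 by the ester group. C2 and C3 are now bridgehead carbons with one hydrogen each, C7 bears the phenyl group, C8 bears the hydroxymethyl group, and C5 and C9 bear one hydrogen each. The geometries come from B3LYP-D3(BJ)/def2-SVP; the barriers, electronic energies in the gas phase, count from the separated molecules. Between B3LYP-D3(BJ)/def2-SVP and ωB97M-V/def2-TZVP this step's barrier moves by +4.1 kcal/mol: from 16.9 kcal/mol to 21.0 kcal/mol. In its class, 77 steps computed alike, the same change comes to +4.7 kcal/mol in the median and to between +4.0 kcal/mol and +8.1 kcal/mol in eight of ten: this step lies inside that span. In eight of ten or more of these steps the class's median, added to the barrier at B3LYP-D3(BJ)/def2-SVP, gave the barrier at ωB97M-V/def2-TZVP to within 3.4 kcal/mol: on a next step of the class computed alike allow for that much. This step's own sum, 21.6 kcal/mol, misses its barrier at ωB97M-V/def2-TZVP by 0.6 kcal/mol: within the allowance; without the median added the miss is 4.1 kcal/mol; this step is one of the 77 steps counted.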